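In `C[C:7](C)=[S+:1][O-:8].COC(=O)[C:5]#[C:2]C(F)(F)F>>COC(=O)[C:5]1=[C:2](C(F)(F)F)[C:7](C)(C)[S:1][O:8]1`, two methyl groups sit on C7, the carbon end of the sulfine, and O8 stands on S1 at its other end; on the alkyne, C5 bears a methyl ester group and C2 a trifluoromethyl group.

The step drawn here, read from left to right, is a 1,3-dipolar cycloaddition of a sulfine (a thiocarbonyl oxide) to an alkyne.

What are the two molecules on the left? The sulfine is a chain of three atoms, C7, S1 and O8, with a double bond from C7 to S1 and a single bond from S1 to O8. S1 carries a formal positive charge and O8 a formal negative charge. The alkyne has its triple bond between C2 and C5, and each of these two carbons has one substituent.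

Which bonds are new on the right? C7-C2 forms and O8-C5 forms, one new bond from each end of the chain. C7 is joined to the carbon with the trifluoromethyl group, and O8 to the carbon with the ester group.

Which bonds are gone? Every pair of atoms bonded on the left is still bonded on the right. C7-S1 drops to a single bond, and C2-C5 is a double bond in place of a triple one. The formal charges on S1 and O8 are gone.

What is the product? It is a neutral ring of five atoms, C5, C2, C7, S1 and O8 in that order, with C2-C5 as its one ring double bond. C7 now has four single bonds, and S1 stands between C7 and O8.

Each reaction energy is taken between the separate, relaxed molecules of the two sides; electronic energies in the gas phase are used throughout; only the level of the energy changes: the geometries are those of B3LYP-D3(BJ)/def2-SVP. This step's reaction energy is -64.5 kcal/mol at B3LYP-D3(BJ)/def2-SVP and -44.0 kcal/mol at B3LYP-D3(BJ)/def2-TZVP: a shift of +20.5 kcal/mol. Among the 679 steps counted for this class, the shift has a median of +19.0 kcal/mol, eight of ten from +17.7 kcal/mol to +20.7 kcal/mol; among those counted, this step lies inside that span. For a further step of this class, the reaction energy at B3LYP-D3(BJ)/def2-TZVP is estimated as the one at B3LYP-D3(BJ)/def2-SVP plus 19.0 kcal/mol; the margin is 1.7 kcal/mol (how far the span above reaches from its median); that margin is on the change of level alone. On this step: -64.5 kcal/mol plus 19.0 kcal/mol gives -45.5 kcal/mol, where B3LYP-D3(BJ)/def2-TZVP gives -44.0 kcal/mol, a gap of 1.5 kcal/mol, inside the margin.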